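The bonds to be made and broken carry their atom labels in this drawing: `CC(C)[C:7](=[O:1])[Si:2](C)(C)C>>CC(C)[C:7][O:1][Si:2](C)(C)C`. The step drawn here, read from left to right, is a 1,2-shift of silicon from carbon to oxygen in an acylsilane.

Si2-O1 is the bond to make and Si2-C7 the bond to break. The third change lies between the atom that silicon leaves and the atom that it reaches: C7-O1, a double bond in the drawn reactant, drops to a single bond. C7 and O1 stay bonded to each other on both sides of the arrow. The reaction has one reactant and one product with the same atoms, so nothing is added and nothing is lost.

The reactant, `CC(C)[C:7](=[O:1])[Si:2](C)(C)C`, has a single carbonyl group. Its carbonyl carbon, C7, carries three partners: the oxygen O1, the silicon Si2 and an isopropyl group, joined through that group's methine carbon. O1 is bonded to C7 alone. Si2 has four carbon neighbours, namely C7 and three methyl groups. Neither drawing has a formal charge on any atom. The isopropyl group and the three methyl groups on silicon appear unchanged on both sides of the arrow, and none of their own bonds takes part.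

What is new in the product, `CC(C)[C:7][O:1][Si:2](C)(C)C`, is the Si2-O1 bond. O1 now bears two neighbours, C7 and Si2. Si2 bears O1 and its three methyl groups. C7 now bears the isopropyl group and O1 and has no hydrogen, and it is drawn as a carbene carbon.

Electronic energies in the gas phase, barriers from the reactant at its lowest located minimum; both levels on geometries from B3LYP-D3(BJ)/def2-SVP. -0.5 kcal/mol: by so much this step's barrier moves from M06-2X/def2-TZVP, 30.7 kcal/mol, to ωB97M-V/def2-TZVP, 30.2 kcal/mol. That move has a median of -0.2 kcal/mol in its class (41 steps computed alike) and runs from -0.5 kcal/mol to 0.0 kcal/mol in eight of ten: this step lies at the lower edge of that span. Between M06-2X/def2-TZVP and ωB97M-V/def2-TZVP the class's median move is small, -0.2 kcal/mol: on a next step of this class computed alike it is the allowance that counts: 0.3 kcal/mol around the barrier at M06-2X/def2-TZVP with the median added, as in eight of ten or more of these steps. This step's own sum, 30.5 kcal/mol, misses its barrier at ωB97M-V/def2-TZVP by 0.3 kcal/mol: within the allowance; taken as it is, the barrier at M06-2X/def2-TZVP misses that at ωB97M-V/def2-TZVP by 0.5 kcal/mol; this step is one of the 41 steps counted.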